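Let us begin with what the forecaster had on the board: the two structures, the bonds that change, the level and the medium. What could it not see? Any energy, any length, any charge from the calculation. We write the reaction down as it was drawn: `CCC[CH2:7][OH:6].C[C:5](COC(F)(F)F)=[O:4]>>CCC[CH:7]=[O:6].C[C@H:5](COC(F)(F)F)[OH:4]`.

As drawn, from left to right, this step is an uncatalysed transfer of two hydrogens from an alcohol to a carbonyl group.

Partner A is `CCC[CH2:7][OH:6]`, which bears C7, O6, H7 and H6, and partner B is `C[C:5](=[O:4])COC(F)(F)F`, which bears O4 and C5.

We can read the drawing without any help. H7-C7 and O6-H6 break, while H7-C5 and H6-O4 form. C7-O6 rises to a double bond and C5-O4 drops to a single bond. C7 carries a propyl chain. C5 carries a methyl group and a methylene, and that methylene leads through an oxygen to a trifluoromethyl group.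

The forecaster pictured H7 travelling as a hydride-like unit and H6 as a proton, the two coupled in a cyclic arrangement. The forecaster reasoned that the step would be costly with no metal or acid to polarize the carbonyl. It argued that the trifluoromethoxy group near C5 should make the carbonyl somewhat more electrophilic and should help the hydride arrive. The propyl chain on C7 was thought to offer little extra help. The forecaster concluded that the barrier would still stand well above those of ordinary proton transfers. The forecaster judged that the coupling of the two transfers would keep the transition state balanced and central. It expected H6 almost midway between the two oxygens. It expected the forming bond to O4 to be slightly shorter than the breaking bond to O6.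

Now we open the calculation and stay with H6 for a moment. How stretched is the bond it leaves? The optimised reactant end has an O6-H6 distance of 0.97 Å at the reactant end of the path. Moving along the path, we reach an O6-H6 distance of 1.17 Å at the transition state.

The forecast of 1.24 Å for O6-H6 turned out 0.07 Å too long, which counts as a hit.

What about the bond that receives H6? The saddle point of the path has an H6-O4 distance of 1.21 Å.

The forecast of 1.17 Å for H6-O4 turned out 0.04 Å too short, which counts as a hit.

At the far end of the path we arrive at an H6-O4 distance of 0.97 Å at the product end of the path.

Next we move to the carbon side and to H7. We start from an H7-C7 distance of 1.11 Å at the reactant end of the path. The optimised transition state has an H7-C7 distance of 1.35 Å at the transition state and an H7-C5 distance of 1.34 Å. The path ends with an H7-C5 distance of 1.11 Å at the product end of the path.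

Distances alone give us no account of the electrons, and for those we need a convention: by bond order is meant the Wiberg bond order in the IAO basis, by charge the IAO charge, at B3LYP-D3(BJ)/def2-SVP. For the two bonds being given up, the bond order of H7-C7 at the transition state, 0.45, and that of O6-H6, 0.46, are about the same. For the two bonds being made, the bond order of H7-C5 at the transition state, 0.46, and that of H6-O4, 0.42, are about the same. The two carbon-oxygen bonds stand at a C7-O6 bond order of 1.31 at the transition state and a C5-O4 bond order of 1.29. Across the whole set, on average the four forming and breaking bonds stand at 49% of their change in bond order, and the calculation puts a synchronicity of 0.98 at the transition state beside that figure. At the transition state, H7-C5, H6-O4, H7-C7 and O6-H6 are about equally far along. Along the path the bonds change in one stage.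

So where on the path does the saddle point stand? The blind forecast that the transition state would be central holds: the saddle point is central.

How much charge passes between the molecules? Here partner A has given up 0.23 e of charge at the transition state, and partner B has taken up 0.23 e of charge at the transition state.

That leaves the energies. Energies are given in electronic energy at ωB97M-V/def2-TZVP//B3LYP-D3(BJ)/def2-SVP in the gas phase and a barrier is counted from the separated molecules, unless something else is named. Comparing the two sides of the step, we write down a reaction energy of -1.1 kcal/mol in electronic energy between the separate, relaxed molecules of the two sides at ωB97M-V/def2-TZVP//B3LYP-D3(BJ)/def2-SVP in the gas phase. Then we look at the frontier orbitals of the partners, where the gap from the HOMO of partner B to the LUMO of partner A at B3LYP-D3(BJ)/def2-SVP, 8.7 eV, is larger than the gap from the HOMO of partner A to the LUMO of partner B at B3LYP-D3(BJ)/def2-SVP, 6.2 eV.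

What does it cost to reach the transition state, and what comes back? The 46.0 kcal/mol of electronic energy to distort partner A, the 18.2 kcal/mol of electronic energy to distort partner B and the electronic interaction energy of -46.3 kcal/mol between them add up to the barrier of 17.9 kcal/mol in electronic energy above the separated molecules at B3LYP-D3(BJ)/def2-SVP in the gas phase.

The figure we work with for this step is a barrier that comes to 26.8 kcal/mol in electronic energy above the separated molecules at ωB97M-V/def2-TZVP//B3LYP-D3(BJ)/def2-SVP in the gas phase.

The blind forecast of 45.0 kcal/mol for the barrier in electronic energy above the separated molecules at ωB97M-V/def2-TZVP//B3LYP-D3(BJ)/def2-SVP in the gas phase turned out 18.2 kcal/mol too high.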